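Take the bonds to be made and broken in `[CH:5]#[N+:7][CH2-:3].C[C:1]#[C:6]c1ccccn1>>C[C:1]1=[C:6](c2ccccn2)[CH2:3][N:7]=[CH:5]1`: what do you see at C5-C1 and C3-C6? As drawn, from left to right, this step is a 1,3-dipolar cycloaddition of a nitrile ylide to an alkyne. Both of those bonds form, and no bond breaks. What are you starting from? The ylide `[CH:5]#[N+:7][CH2-:3]` is a chain of three heavy atoms: C5 bears one hydrogen and a triple bond to N7, N7 carries the formal positive charge, and C3, a methylene end, carries the formal negative charge. The alkyne `C[C:1]#[C:6]c1ccccn1` is an internal one. What sits at its two reacting carbons? C1 bears a methyl group, and C6 bears a pyridine ring, joined through the ring carbon next to the ring nitrogen. Which ends meet? C5 bonds to C1, and C3 bonds to C6. What is new in the product `C[C:1]1=[C:6](c2ccccn2)[CH2:3][N:7]=[CH:5]1`? You now have a five-membered ring with two double bonds in it: C1-C6, a triple bond in the alkyne, and a carbon-nitrogen double bond at N7. C3 is a neutral ring methylene, and the formal charges are gone. On geometries from B3LYP-D3(BJ)/def2-SVP throughout: electronic energies in the gas phase, with barriers from the separated molecules. From B3LYP-D3(BJ)/def2-SVP to ωB97M-V/def2-TZVP this step's barrier goes from 5.5 kcal/mol to 8.2 kcal/mol: by +2.7 kcal/mol. The 143 steps of its class computed alike show +2.8 kcal/mol in the median for that change, eight of ten between +2.2 kcal/mol and +3.5 kcal/mol: this step lies inside that span. A next step of this class computed alike: its barrier at B3LYP-D3(BJ)/def2-SVP plus the class's median, give or take 0.7 kcal/mol, is what to expect at ωB97M-V/def2-TZVP: it held in eight of ten or more of these steps. For this step the sum of 5.5 kcal/mol and the median is 8.3 kcal/mol; the barrier at ωB97M-V/def2-TZVP is 8.2 kcal/mol, 0.1 kcal/mol away, within the allowance; without the median the distance is 2.7 kcal/mol. This step belongs to the 143 steps counted.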